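The forecaster pictured a cyclic group transfer at first sight of this reaction: `[H]/[N:5]=[C:1](\C)N(C)C.C[CH2:8][CH2:4][OH:6]>>[O:6]=[CH2:4].CN(C)[C:1](C)([NH2:5])[CH2:8]C`.

Who is who? Partner A is `C[CH2:8][CH2:4][OH:6]`, which bears H6, C4, O6 and C8, and partner B is `[H]/[N:5]=[C:1](\C)N(C)C`, which bears C1 and N5. Partner A is a three-carbon alcohol with its hydroxyl group on C4, and C8 is the next carbon along the chain, bearing the terminal methyl group. Partner B carries a methyl group and a dimethylamino group on C1, and C1 is joined by a double bond to N5, which bears one hydrogen.

Which bonds must change? Reading the two sides of the arrow, C8-C1 forms and H6-N5 forms, while C4-C8 breaks and O6-H6 breaks. C4-O6 rises to a double bond, which leaves formaldehyde as one product, and C1-N5 drops to a single bond. In the other product C1 bears the methyl group, the dimethylamino group, N5 and C8, now the inner carbon of an ethyl group. The reacting atoms C8, C1, N5, H6, O6 and C4 form a ring of six atoms at the transition state.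

What should all this cost? The forecaster reasoned that breaking an unactivated carbon-carbon sigma bond through a pericyclic arrangement would be intrinsically expensive. The forecaster judged C1 a poor acceptor for an alkyl carbon because of the amino lone pair. The departing ethyl fragment should have no radical or anion stabilisation. The dimethylamino group should help N5 accept the hydrogen and should do nothing for the new carbon-carbon bond. The forecaster concluded that the barrier would be set by these costs.

What should the transition state look like? The forecaster expected O6-H6 to be stretched with the hydrogen in mid-transfer. C4-C8 would be stretched further. Bond breaking and bond making should be comparably advanced, and the forecaster concluded that the transition state would be central.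

How high is the climb, then? Barriers are counted from the complex of the two partners; unless something else is named they are given in electronic energy, in the gas phase, at M06-2X/def2-TZVP//B3LYP-D3(BJ)/def2-SVP. The price of reaching the transition state divides between the two partners. The 157.4 kcal/mol of electronic energy to distort partner A, the 17.3 kcal/mol of electronic energy to distort partner B and the electronic interaction energy of -118.9 kcal/mol between them add up to the barrier of 55.8 kcal/mol in electronic energy above the separated molecules at B3LYP-D3(BJ)/def2-SVP in the gas phase. The calculation arrives at a barrier in electronic energy above the complex of the two partners at M06-2X/def2-TZVP//B3LYP-D3(BJ)/def2-SVP in the gas phase that comes to 75.5 kcal/mol. The blind forecast of 52.0 kcal/mol for the barrier in electronic energy above the complex of the two partners at M06-2X/def2-TZVP//B3LYP-D3(BJ)/def2-SVP in the gas phase came out 23.5 kcal/mol too low. Across the whole step the computed energies give an 18.9 kcal/mol reaction energy in electronic energy between the minima at the two ends of the path at M06-2X/def2-TZVP//B3LYP-D3(BJ)/def2-SVP in the gas phase.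

How long are the breaking bonds at the saddle point? The hydroxyl group of partner A begins with O6-H6 measuring 0.99 Å at the reactant end of the path, and the saddle point has O6-H6 measuring 1.71 Å at the transition state. The forecast of 1.25 Å for O6-H6 came out 0.46 Å too short. The carbon chain of partner A begins with C4-C8 measuring 1.53 Å at the reactant end of the path, and the saddle point has C4-C8 measuring 2.35 Å at the transition state. The forecast of 2.15 Å for C4-C8 came out 0.20 Å too short.

The two new bonds come next. On the carbon side the saddle point has C8-C1 measuring 2.44 Å, and the path ends with C8-C1 measuring 1.55 Å at the product end of the path. On the nitrogen side the saddle point has H6-N5 measuring 1.04 Å at the transition state, and the path ends with H6-N5 measuring 1.02 Å at the product end of the path.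

Where does the charge go? The bond orders are of Wiberg's kind, in the IAO basis and the charges are IAO charges, at B3LYP-D3(BJ)/def2-SVP. Partner B has given up 0.24 e of charge at the transition state, and partner A has taken up 0.24 e of charge at the transition state. Inside partner A, the calculation has a charge of -0.24 e on C8 at the reactant end of the path, next to a charge of -0.46 e on C8 at the transition state. The oxygen has a charge of -0.56 e on O6 at the reactant end of the path, next to a charge of -0.48 e on O6 at the transition state.

How far has each bond come? The migrating hydrogen has O6-H6 with a bond order of 0.10 and H6-N5 with a bond order of 0.80. O6-H6 has made 91% of its change in bond order, and H6-N5 has made 88% of its change in bond order. The carbon framework has C4-C8 with a bond order of 0.31 and C8-C1 with a bond order of 0.32. C4-C8 has made 69% of its change in bond order, and C8-C1 has made 33% of its change in bond order. In the carbon framework, then, bond breaking runs ahead of bond making, whereas the forecaster expected the two to be comparably advanced. The remaining pair of bonds appears as C4-O6 with a bond order of 1.65 and C1-N5 with a bond order of 1.26. Along the path the bonds change in one stage, and along the path O6-H6 and H6-N5 change together. Along the path C8-C1 lags behind C4-C8. The four forming and breaking bonds have made 70% of their change in bond order on average at the transition state, with a synchronicity of 0.82 at the transition state. The blind forecast that the transition state would be central does not hold: this is a late transition state.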